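`[H]/N=[C:5](/C)[O:8][CH2:4][CH:2]=C`

The ring of atoms in which the bonds change holds, at the saddle point, four atoms, C5, O8, C4 and C2, in the step `[H]/N=[C:5](/C)[O:8][CH2:4][CH:2]=C>>[O:8]=[CH2:4].[H]/N=[C:5](/C)[CH:2]=C`. In this step, as in every member of its class, a carbon-carbon bond forms, a carbon-carbon bond breaks, a carbon-oxygen bond breaks and a carbon-oxygen single bond becomes a double bond; the members are steps that start from one molecule, all from two public data sets and recomputed here. In the steps of one class the same bonds change and the same ones share an atom; the members have at most 10 non-hydrogen atoms. The single reactant, `[H]/N=[C:5](/C)[O:8][CH2:4][CH:2]=C`, is an open-chain imidate. Its C5 carries three groups: a double bond to a nitrogen that bears one hydrogen, a methyl group, and a single bond to O8. O8 links C5 to C4, a methylene carbon. C4 in turn carries C2, a carbon with one hydrogen and a double bond to a terminal methylene end. The reactant as drawn has no bond between C5 and C2, which are joined only through O8 and C4. In the step, C5-C2 forms, C4-C2 breaks, C5-O8 breaks and C4-O8 rises to a double bond. Two molecules result. One is formaldehyde, `[CH2:4]=[O:8]`, in which C4 bears two hydrogens and a double bond to O8. The other is `[H]/N=[C:5](/C)[CH:2]=C`, an imine with a vinyl group on its carbon, in which the new bond joins C5 directly to C2. Measured from the minimum at the reactant end of the path, the two barriers share one level, B3LYP-D3(BJ)/def2-SVP in the gas phase, which also gave geometries and harmonic frequencies; in this class one molecule passes through the saddle point. No vibration is ever at rest; what all of them keep at absolute zero is the zero-point energy, and its change enters the barrier. In electronic energy the barrier is 90.4 kcal/mol, with zero-point energy 86.5 kcal/mol: this step's correction comes to -3.9 kcal/mol. Over 101 counted steps of the class: a median correction of -3.2 kcal/mol, -4.4 kcal/mol to -2.2 kcal/mol for four in five; this step's correction lies inside that range. For a further step of the class: its electronic barrier less 3.2 kcal/mol, margin 1.2 kcal/mol: enough in at least four of five counted steps. Tried on this step: 90.4 kcal/mol with 3.2 kcal/mol taken off comes to 87.2 kcal/mol; the calculation gives 86.5 kcal/mol: 0.7 kcal/mol off, inside the margin.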